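At the reactant end of the path, before any bond has started to change, the drawing holds two separate molecules, and the step runs from them to a single ring: `C[N-:9][N+:3]#[C:4]C(F)(F)F.CN(C)[CH:2]=[CH2:1]>>CN(C)[C@@H:2]1[N:9](C)[N:3]=[C:4](C(F)(F)F)[CH2:1]1`. The step drawn here, read from left to right, is a 1,3-dipolar cycloaddition of a nitrile imine to an alkene.

Consider the nitrile imine `C[N-:9][N+:3]#[C:4]C(F)(F)F` atom by atom. It is a chain of three reacting atoms, N9, N3 and C4. N9 carries a methyl group and the formal negative charge. N3 carries the formal positive charge and is joined to N9 on one side and to C4 on the other, by a triple bond as drawn. C4 carries a trifluoromethyl group, whose carbon bears three fluorine atoms.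

The alkene `CN(C)[CH:2]=[CH2:1]` brings two reacting atoms. C2 carries one hydrogen and a dimethylamino group, whose nitrogen is bonded directly to C2 and bears two methyl groups. C1 is a bare methylene end, with two hydrogens and no other substituent.

The two partners join end to end. A new bond C4-C1 forms between the trifluoromethyl-bearing carbon and the methylene end. A new bond N9-C2 forms between the methyl-bearing nitrogen and the amino-bearing carbon. Two bonds form in all, and no pair of atoms bonded in the reactants comes apart. C1-C2 drops to a single bond. The triple bond C4-N3 of the drawing appears as a double bond in the product.

The product `CN(C)[C@H:2]1[CH2:1][C:4](C(F)(F)F)=[N:3][N:9]1C` has a five-membered ring made of C2, N9, N3, C4 and C1, and its formal charges are gone. In that ring, C1 is a methylene group between C4 and C2. C2 keeps its hydrogen and its dimethylamino group and is a stereocentre, drawn as one configuration. N9 keeps its methyl group, and C4 keeps its trifluoromethyl group.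

At the saddle point the reacting atoms form a ring of five atoms. The drawings fix the two ends of the path and nothing between them. What remains to ask is how far the bonds have come at that point.

A bond's progress is the share made of its change in Wiberg bond order from end to end of the path; the energies, electronic, in the gas phase, at B3LYP-D3(BJ)/def2-SVP, count from the complex of the two partners. The barrier comes to 1.9 kcal/mol, the reaction energy to -59.4 kcal/mol. The saddle point has C4-C1 at 2.35 Å (bond order 0.22) and N9-C2 at 3.15 Å (bond order 0.05). At the saddle point the two forming bonds have come 12% of their way on the mean; its class, 273 steps computed alike, has a median of 23%, with eight of ten from 19% to 26%: this step lies under the lower end of that span. These steps split at their median reaction energy, -56.0 kcal/mol: the more downhill half has its saddle points at a median of 22%, the other half at 25%: in this class the bonds have come less far at the saddle points of the more downhill steps; this step is of the more downhill half. Its class beside two others computed alike, in the order of their median reaction energies; each gives that median and the median of how far the bonds have come at the saddle points: this step's own class, 273 steps: -56.0 kcal/mol, 23%; 251 steps of the kind a [2+2] cycloaddition of two ketenes to a 4-alkylidene beta-lactone (the diketene type): -30.8 kcal/mol, 33%; 128 steps of the kind a loss of dihydrogen from a five-membered ring (a 1,4-elimination across the ring): +10.1 kcal/mol, 47%.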